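On both sides of the step the same bonds hold the same atoms together in `c1(ccc(-c2[nH]n[c:7]([cH:6]2)[NH:4][C:2](=[O:3])[c:8]2c(nccc2)[O:1]C)cc1)Br`. A pyridine ring bearing a methoxy group carries the carbonyl carbon C2 at C8, and N4 ties that carbonyl to C7 of a pyrazole ring with a bromophenyl group. The moving part is C2-N4. The motion is a rotation about the carbon-nitrogen bond in an N-aryl amide. The labels to follow are O3 on C2, H4 on N4 and O1, the methoxy oxygen. Both energies and geometries rest on OrbMol v2 (a neural network potential).

The forecaster began with C2-N4, judged that it shared partial double-bond character with the carbonyl, and thought this somewhat weakened because the nitrogen lone pair also leaked into the pyrazole ring through C7. Before the turn the molecule looked strained: with H4 beside O3, the pyrazole ring was pushed against the methoxypyridine ring near C8 and O1, the two rings had to twist out of conjugation, and no useful hydrogen bond formed. After the turn it looked like the ordinary amide, with C7 beside O3, H4 turned toward O1 in an internal hydrogen bond, the hydrogen on C6 able to lean toward O3, and the pyrazole ring staying almost in plane with the amide. The forecaster therefore called the step clearly downhill, adding the intrinsic amide preference to the gain from the hydrogen bond and planarity. At the transition state the nitrogen lone pair was pictured perpendicular to the carbonyl system, with the nitrogen pyramidalising. The barrier was reckoned from the stable end, as the cost of turning an anilide-type amide in the gas phase plus that of breaking the hydrogen bond, and the strain of the start was then taken off. Lost resonance, the forecaster reasoned, had to stretch C2-N4 in the transition state.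

Before the turn H4 stands on the side of O3, and after the turn C7 does. Gas-phase electronic energy is meant, measured from the first minimum. The path crosses a saddle point 16.3 kcal/mol above the start. The path began from a single starting conformer. For the barrier the guess came to 11.5 kcal/mol, 4.8 kcal/mol too low. The end lies 6.9 kcal/mol below the start. The same saddle point costs 23.2 kcal/mol for the reverse step. On end minus start the forecaster named -8.0 kcal/mol, which is 1.1 kcal/mol too low. The potential aims to copy ωB97M-V in def2-TZVPD. C2-N4 is 1.37 Å before the turn, 1.44 Å at the saddle and 1.36 Å after the turn. The forecast of 1.43 Å for the axis at the saddle point came out 0.01 Å too short. At the transition state C2-O3 measures 1.20 Å; it is 1.22 Å before the turn and 1.22 Å after the turn. Before the turn the angle sum at N4 is 360°, at the saddle point about 340°, after the turn 360°. The torsion angle O3-C2-N4-H4 reads 73° at the transition state, against about 5° before the turn and about 180° after the turn. At the saddle point the torsion angle O3-C2-N4-C7 comes to -58°; it is about -170° before the turn and about 0° after the turn. At the transition state both groups on N4 lean toward O3, one on each face of the carbonyl plane. The distance H4···O1 measures 3.5 Å at the saddle, against 3.8 Å before the turn and 1.9 Å after the turn. C8-C2 turns as well on the way. N4-C7 turns as well on the way. The departure from flat about N4-C7 is about 40° before the turn, about 30° in the transition state and about 5° after the turn. Just one of the two ways over the top was computed.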